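`CC1(c2cccnc2)C[C:8](=[O+:7][O-:3])C1`

Which bonds have to be made and broken among C8, O7 and O3? You can read them off the step as drawn: `CC1(c2cccnc2)C[C:8](=[O+:7][O-:3])C1>>CC1(c2cccnc2)C[C:8]2(C1)[O:7][O:3]2`. As drawn, from left to right, this step is a closure of a carbonyl oxide to a dioxirane.

What do you find on the left? One molecule, built on a cyclobutane ring with C8 as one of its four carbons. The carbon across the ring from C8 carries a methyl group and a pyridine ring, joined through the ring position two atoms round from the pyridine nitrogen. The carbonyl oxide stands at C8: a double bond runs from C8 to O7, O7 bears a formal positive charge, and O7 is singly bonded to O3, which bears a formal negative charge.

And on the right? Again one molecule, this time a spiro compound: C8 belongs to the four-membered ring and also to a three-membered dioxirane ring with O7 and O3. Which bond is new? C8-O3 forms, and that is the one new bond. Is any bond gone altogether? None as drawn: C8-O7 drops to a single bond. Both formal charges have disappeared on the product side, and C8 carries four single bonds, two of them to oxygen.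

Throughout this class one molecule becomes another; energies, geometries and harmonic frequencies alike come from B3LYP-D3(BJ)/def2-SVP, gas phase; both reaction energies are differences between the reactant and the product, each at its lowest located minimum, product side less reactant side. In electronic energy the reaction energy is -22.1 kcal/mol, with zero-point energy -21.4 kcal/mol: this step's correction comes to +0.7 kcal/mol. With the count of molecules unchanged no vibration is won from free motion or lost to it; each vibration holds zero-point energy even at absolute zero, and the correction comes from how stiff the vibrations are on either side. Across all classes, over 17,607 computed steps in which one molecule becomes another (none larger than 26 non-hydrogen atoms), the median of the corrections is 0.0 kcal/mol and four in five fall between -0.9 kcal/mol and +1.9 kcal/mol; so the rule by the count of molecules reads, for a step of no known class: its electronic reaction energy unchanged, with 1.9 kcal/mol as the margin. +0.6 kcal/mol is the median correction of 32 counted steps of this one class; four in five of them lie from +0.3 kcal/mol to +0.8 kcal/mol; this step lies inside that range. For a further step of the class: add 0.6 kcal/mol to its electronic reaction energy to obtain the one with zero-point energy; margin 0.3 kcal/mol, that range's farthest reach from its median, which covers at least four in five of the counted steps; the margins told here describe the correction's spread, not the reaction energy's accuracy. This step by the count of molecules: -22.1 kcal/mol unchanged, against -21.4 kcal/mol from the calculation, a gap of 0.7 kcal/mol, inside the count's margin of 1.9 kcal/mol. The class's rule yields -22.1 kcal/mol plus 0.6 kcal/mol, that is -21.5 kcal/mol, and leaves 0.1 kcal/mol to the computed -21.4 kcal/mol: inside the class's margin of 0.3 kcal/mol; here the class's rule comes nearer.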